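Start with the drawing, and look at the two ends of the chain: `CC(C)(C)O[C:5](=[CH2:8])/[CH:10]=[CH:2]\[CH:4]=[CH:3]/[CH3:6]>>CC(C)(C)O/[C:5]([CH3:8])=[CH:10]/[CH:2]=[CH:4]\[CH:3]=[CH2:6]`. At one end of the reactant, C6 is a methyl group on C3, and H6 is one of its three hydrogens. At the other end, C8 is a methylene end, double-bonded to C5, and C5 bears the tert-butoxy group through its oxygen.

As drawn, from left to right, this step is a [1,7]-sigmatropic hydrogen shift.

What is this molecule? You have an open chain of seven carbons, in the order C8, C5, C10, C2, C4, C3, C6, and it is a conjugated triene with double bonds between C8 and C5, C10 and C2, and C4 and C3. As drawn, C5 and C4 stand cis across the C10-C2 double bond, and C2 and C6 stand cis across the C4-C3 double bond.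

Which bonds change? One bond forms, H6-C8, and one bond breaks, H6-C6. Everything else is a change of bond order along the chain. C6-C3 rises to a double bond, C4-C2 rises to a double bond, and C10-C5 rises to a double bond. C3-C4 drops to a single bond, C2-C10 drops to a single bond, and C5-C8 drops to a single bond. And the tert-butoxy group? Its bond to C5 stands nowhere among the changes.

What do the reacting atoms bear in the product? C8 is now a methyl group on C5, and C6 is a methylene end on C3. C5 holds the oxygen and a double bond to C10, with the oxygen trans to C2 as drawn, and C10 and C3 stand cis across the C2-C4 double bond.

Counted from the reactant at its lowest located minimum; in this class one molecule passes through the saddle point; all at B3LYP-D3(BJ)/def2-SVP, geometries and harmonic frequencies too, as an ideal gas at 298.15 K and 1 atm. A Gibbs free energy of activation adds to the electronic barrier the changes in zero-point energy, thermal enthalpy and, times minus the temperature, entropy. The barrier goes from 21.4 kcal/mol in electronic energy to 20.6 kcal/mol in free energy: by -0.8 kcal/mol. 333 reactions counted for the class: a median correction of -0.6 kcal/mol, four in five between -1.4 kcal/mol and 0.0 kcal/mol; here it lies inside that range. For a further reaction of the class: its electronic barrier less 0.6 kcal/mol, margin 0.8 kcal/mol: enough in at least four of five counted reactions. 21.4 kcal/mol less 0.6 kcal/mol leaves 20.8 kcal/mol; computed: 20.6 kcal/mol; the gap, 0.2 kcal/mol, lies inside the margin.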